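I start with what is drawn. The first molecule is `F[C:4](=[CH2:8])[CH:3]=[O:5]`. C4 carries the fluorine. C4 is joined to the methylene end C8 and to the aldehyde carbon C3, which bears O5. The second molecule is `CCO[CH:9]=[CH2:2]`. Its ethoxy group sits on C9, and C2 is the free methylene end. The product is `CCO[C@@H:9]1[CH2:8][C:4](F)=[CH:3][O:5][CH2:2]1`, a ring of six atoms as drawn.

Now the bonds. C8-C9 forms. O5-C2 forms. C4-C3 rises to a double bond. C8-C4 drops to a single bond. C3-O5 drops to a single bond. C9-C2 drops to a single bond. At the transition state the reacting atoms form a ring of six atoms, and the arrangement is exo.

What would one say without a calculation? The forecaster reasoned that the vinyl ether and the unsaturated aldehyde should suit each other electronically. It reasoned that the fluorine should make the aldehyde partner react more readily with the vinyl ether. An easy climb for a neutral ring closure was therefore expected. For the reaction energy the forecaster argued that trading two pi bonds for two sigma bonds should release energy. It thought that giving up the carbonyl pi bond should hold that release below an all-carbon case.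

I need a convention before any energy: barriers are counted from the separated molecules; unless something else is named they are given in electronic energy, in the gas phase, at ωB97M-V/def2-TZVP//B3LYP-D3(BJ)/def2-SVP. For this saddle point I get a barrier of 34.8 kcal/mol in electronic energy above the separated molecules at ωB97M-V/def2-TZVP//B3LYP-D3(BJ)/def2-SVP in the gas phase. The blind forecast of 17.0 kcal/mol for the barrier in electronic energy above the separated molecules at ωB97M-V/def2-TZVP//B3LYP-D3(BJ)/def2-SVP in the gas phase came out 17.8 kcal/mol too low. Across the two sides stands a -25.4 kcal/mol reaction energy in electronic energy between the separate, relaxed molecules of the two sides at ωB97M-V/def2-TZVP//B3LYP-D3(BJ)/def2-SVP in the gas phase. On that quantity, the blind forecast of -21.0 kcal/mol for the reaction energy in electronic energy between the separate, relaxed molecules of the two sides at ωB97M-V/def2-TZVP//B3LYP-D3(BJ)/def2-SVP in the gas phase came out 4.4 kcal/mol too high.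

Next I walk through the kinds of energy. With vibrations at rest, going from electronic energy to electronic energy with zero-point energy at B3LYP-D3(BJ)/def2-SVP in the gas phase raises the barrier, counted from the separated molecules, by 2.1 kcal/mol. One kind further, going from electronic energy to enthalpy at B3LYP-D3(BJ)/def2-SVP in the gas phase moves the barrier, counted from the separated molecules, by 1.0 kcal/mol, which counts as about the same. Then comes a barrier of 50.4 kcal/mol in free energy (harmonic, 1 atm) above the separated molecules at ωB97M-V/def2-TZVP//B3LYP-D3(BJ)/def2-SVP in the gas phase. Treating the low modes otherwise leaves a barrier of 50.6 kcal/mol in free energy (low modes after Grimme, 1 atm) above the separated molecules at ωB97M-V/def2-TZVP//B3LYP-D3(BJ)/def2-SVP in the gas phase. The standard state of a free energy for dissolved species is a fixed concentration of one mole per litre in place of a fixed gas pressure. Under that state I find a barrier of 48.5 kcal/mol in free energy (harmonic, 1 M) above the separated molecules at ωB97M-V/def2-TZVP//B3LYP-D3(BJ)/def2-SVP in the gas phase.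

Same geometries, other levels: the barrier in electronic energy above the separated molecules in the gas phase, always with the saddle point and the minima on both sides as optimised at B3LYP-D3(BJ)/def2-SVP, comes to 26.8 kcal/mol at B3LYP-D3(BJ)/def2-SVP, 25.5 kcal/mol at B3LYP-D3(BJ)/6-31G(d), 33.7 kcal/mol at ωB97X-D/6-311+G(d,p), 35.3 kcal/mol at ωB97X-D/def2-TZVP and 34.8 kcal/mol at ωB97M-V/def2-TZVP.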